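At the reactant end of the path two separate molecules face each other, `CC(=O)[C:4]#[N+:9][O-:1]` and `C/[CH:6]=[CH:5]\C#N`. In the former, an acetyl group sits on C4, which is drawn with a triple bond to N9; N9 bears a formal positive charge and is bonded to O1, which bears a formal negative charge. In the latter, C6 carries a methyl group and C5 carries a cyano group, and a double bond joins the two carbons, with both substituents on the same side of it. The product is `CC(=O)[C:4]1=[N:9][O:1][C@H:5](C#N)[C@@H:6]1C`, a ring of five atoms made up of C4, N9, O1, C5 and C6.

A comparison of the drawn structures gives the list of changes. C4-C6 forms and O1-C5 forms, and these two new bonds close the ring. C4-N9 drops to a double bond. C6-C5 drops to a single bond. The methyl group remains on C6, the cyano group on C5 and the acetyl group on C4. At the transition state the reacting atoms form a ring of five atoms.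

Three questions are open. How high does the energy stand at the top of the path? Where along the path does that top lie? Do the two new bonds change at one pace, or one after the other?

Two conventions are needed at this stage: what follows is electronic energy at B3LYP-D3(BJ)/def2-SVP in the gas phase wherever nothing else is named, with each barrier counted from the complex of the two partners, and the bond orders are of Wiberg's kind, in the IAO basis.

The point to inspect at the top of the profile is the pair of contacts that close the ring, the carbon-carbon contact at the acetyl-bearing end of the three-atom unit and the oxygen-carbon contact at the cyano-bearing end of the alkene. In the calculation, 29% into the stretch of the path in which the bonds change, the electronic energy at B3LYP-D3(BJ)/def2-SVP in the gas phase stands at 15.6 kcal/mol above the complex of the two partners; C4-C6 is 2.13 Å long (bond order 0.32), O1-C5 is 2.51 Å long (0.16). As for its place on the path, the transition state lies at 29% of the stretch of the path in which the bonds change. The height of this point is a barrier in electronic energy above the complex of the two partners at B3LYP-D3(BJ)/def2-SVP in the gas phase that comes to 15.6 kcal/mol. A single-point evaluation on the same geometry yields a barrier in electronic energy above the complex of the two partners at ωB97M-V/def2-TZVP//B3LYP-D3(BJ)/def2-SVP in the gas phase that comes to 19.1 kcal/mol.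

The question of sequence concerns the whole path and is settled by following both bond orders from end to end. On that count, along the path C4-C6 changes before O1-C5.

What remains is the product end of the stretch, where the same two distances and bond orders can be set against those of a finished ring, and where the energy can be read against the complex of the two partners. There, 100% into the stretch of the path in which the bonds change, the electronic energy at B3LYP-D3(BJ)/def2-SVP in the gas phase stands at 24.4 kcal/mol below the complex of the two partners; C4-C6 is 1.53 Å long (bond order 0.96), O1-C5 is 1.61 Å long (0.82).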